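The first thought goes to the ring that opens in `CC(C)(C1CC1)[c:6]1[n:5][s:8][c:3](=O)[o:4]1>>CC(C)(C1CC1)[C:6]#[N+:5][S-:8].O=[C:3]=[O:4]`. The step drawn here, read from left to right, is a loss of carbon dioxide from a 1,3,4-oxathiazol-2-one to a nitrile sulfide. The reactant `CC(C)([c:6]1[n:5][s:8][c:3](=O)[o:4]1)C1CC1` is a five-membered ring of C6, N5, S8, C3 and O4. C3 stands between S8 and O4 and carries a carbonyl oxygen. C6 stands between O4 and N5 and bears a quaternary carbon with two methyl groups and a cyclopropyl group. Two ring bonds break, C6-O4 and S8-C3. C3 then leaves with its two oxygens as carbon dioxide, `O=[C:3]=[O:4]`, and C6, N5 and S8 stay joined in the nitrile sulfide `CC(C)([C:6]#[N+:5][S-:8])C1CC1`. As drawn, C6-N5 rises to a triple bond and C3-O4 rises to a double bond.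

The forecaster thought of the two breaking bonds as unequal. It reasoned that S8-C3 should be the weaker and longer bond in the reactant, and that it should stretch more at the saddle point. The forecaster argued that C6-O4 should have partial double-bond character within the ring. It expected that bond to stretch less. It guessed a length for each of the two bonds. The forecaster reasoned that both bonds would lie well beyond their rest lengths at the saddle point. It expected C6-N5 to have contracted substantially toward a triple bond by then. The forecaster concluded that the saddle point would lie past the midpoint of the path, and that it would be late.

The height of the step was the remaining question for the forecaster. It argued that the driving force would come from the stability of carbon dioxide and from the new triple and double bonds. The forecaster thought that the reactive nitrile sulfide would limit what that driving force could do for the barrier. It judged the group on C6 a mild donor that would lower the barrier only marginally. The forecaster inferred a figure for the electronic barrier from these points.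

The calculation locates a saddle point with a single imaginary frequency of 379i cm-1. The path runs in one stage. The reactant ring has C6-O4 measuring 1.37 Å at the reactant end of the path, and the optimised saddle point has C6-O4 measuring 2.08 Å at the transition state. The forecast of 1.85 Å for C6-O4 came out 0.23 Å too short. The bond to the carbonyl carbon comes next, with S8-C3 measuring 1.79 Å at the reactant end of the path, and then S8-C3 measuring 2.15 Å at the transition state. The forecast of 2.35 Å for S8-C3 came out 0.20 Å too long.

Lengths describe where the atoms stand, and the electrons come next. The bond orders are of Wiberg's kind, in the IAO basis and the charges are IAO charges, at B3LYP-D3(BJ)/def2-SVP. The saddle point has a C6-O4 bond order of 0.26 at the transition state and an S8-C3 bond order of 0.55. The two bonds that stay in place carry a C6-N5 bond order of 2.29 and a C3-O4 bond order of 1.53. Sulfur goes from 0.34 e on S8 at the reactant end of the path to 0.10 e on S8 at the transition state. The ring oxygen goes from -0.29 e on O4 at the reactant end of the path to -0.45 e on O4 at the transition state.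

How far has each breaking bond come? C6-O4 has covered 75% of the way to its product bond order, and S8-C3 has covered 47% of the way to its product bond order. The two breaking bonds have made 61% of their change in bond order on average. The pair shows a synchronicity of 0.77 at the transition state. The motion across the saddle point tells the same thing in another measure: of the stretching of the two breaking bonds in the imaginary mode, C6-O4 makes up 62%. At the transition state, C6-O4 is further along than S8-C3. The blind forecast that the transition state would be late holds: the transition state is late.

What remains is the energy of the step. Barriers are counted from the minimum at the reactant end of the path; unless something else is named they are given in electronic energy, in the gas phase, at PBE0-D3(BJ)/def2-TZVP//B3LYP-D3(BJ)/def2-SVP. The two ends of the path stand apart by a 15.9 kcal/mol reaction energy in electronic energy between the minima at the two ends of the path at PBE0-D3(BJ)/def2-TZVP//B3LYP-D3(BJ)/def2-SVP in the gas phase. The climb to the saddle point comes out as a barrier of 37.9 kcal/mol in electronic energy above the minimum at the reactant end of the path at PBE0-D3(BJ)/def2-TZVP//B3LYP-D3(BJ)/def2-SVP in the gas phase. The blind forecast of 33.0 kcal/mol for the barrier in electronic energy above the minimum at the reactant end of the path at PBE0-D3(BJ)/def2-TZVP//B3LYP-D3(BJ)/def2-SVP in the gas phase came out 4.9 kcal/mol too low.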